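Let me read the drawing. The ketene is `[O:7]=[C:5]=[CH:4][C:8](=[O:9])Oc1ccccc1`. C5 is its cumulated carbon, joined to O7 and C4. C4 is joined to C8, and C8 carries O9 and the phenoxy group. The aldehyde is `COC[CH:6]=[O:1]` in one member and `[O:1]=[CH:6]C(F)(F)F` in the other. C6 is the aldehyde carbon and O1 its oxygen. Two bonds form: O9-C6 and C5-O1. C8-C4 rises to a double bond. O9-C8, C4-C5 and C6-O1 each drop to a single bond. The product `COC[C@H]1OC(=O)C=C(Oc2ccccc2)O1` has a six-membered ring. I fix that map before I touch any number.

The one change is the group on C6: methoxymethyl or trifluoromethyl. That group sits directly on an atom that takes a new bond.

What should that do? The forecaster reasoned that the group would matter most in the attack of the weak nucleophile O9 on C6. The forecaster expected the trifluoromethyl group to withdraw electron density from C6 and make it a much better acceptor. The forecaster expected no such activation from the methoxymethyl group. It thought that the lost donor strength of O1 toward C5 would be a small cost beside that gain. The forecaster concluded that the trifluoromethyl member would have the lower barrier, and it guessed the gap as well.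

Energies are given in electronic energy at ωB97M-V/def2-TZVP//B3LYP-D3(BJ)/def2-SVP in the gas phase, unless something else is named, and a barrier is counted from the separated molecules. On the order of the two barriers: the blind forecast that the trifluoromethyl member would have the lower barrier does not hold: the barrier in electronic energy above the separated molecules at ωB97M-V/def2-TZVP//B3LYP-D3(BJ)/def2-SVP in the gas phase for the trifluoromethyl member, 4.5 kcal/mol, is higher than that for the methoxymethyl member, 2.6 kcal/mol. The blind forecast of 2.5 kcal/mol for the gap by which the trifluoromethyl member would lie below the other, both barriers taken in electronic energy above the separated molecules at ωB97M-V/def2-TZVP//B3LYP-D3(BJ)/def2-SVP in the gas phase, came out 4.4 kcal/mol too large. Across the pair, the barrier in electronic energy above the separated molecules at ωB97M-V/def2-TZVP//B3LYP-D3(BJ)/def2-SVP in the gas phase of the methoxymethyl member lies 1.9 kcal/mol below that of the trifluoromethyl member.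

I go to the transition states now. The group stands on C6. The bond to ask about next is O9-C6. I set the two members side by side: O9-C6 at the transition state of the trifluoromethyl member, 1.96 Å, is shorter than that bond at the transition state of the methoxymethyl member, 2.16 Å. The other new bond is C5-O1. Here C5-O1 at the transition state of the trifluoromethyl member, 2.00 Å, is longer than that bond at the transition state of the methoxymethyl member, 1.89 Å. Inside the methoxymethyl member, C5-O1 at the transition state of the methoxymethyl member, 1.89 Å, is shorter than O9-C6, 2.16 Å. Inside the trifluoromethyl member, C5-O1 at the transition state of the trifluoromethyl member, 2.00 Å, is longer than O9-C6, 1.96 Å.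

How far have the bonds come? By bond order is meant the Wiberg bond order in the IAO basis, at B3LYP-D3(BJ)/def2-SVP. The mean share of their change in bond order that the two forming bonds have made at the transition state of the trifluoromethyl member, 29%, and that at the transition state of the methoxymethyl member, 28%, are about the same. The transition state is early in both members. For the balance of the two bonds, O9-C6 and C5-O1 are about equally far along at the transition state of the trifluoromethyl member. How evenly do the two bonds change in each member? The synchronicity at the transition state of the trifluoromethyl member, 0.94, is larger than that at the transition state of the methoxymethyl member, 0.71.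

Where does the step end? The reaction energy in electronic energy between the separate, relaxed molecules of the two sides at ωB97M-V/def2-TZVP//B3LYP-D3(BJ)/def2-SVP in the gas phase for the methoxymethyl member, -23.0 kcal/mol, is lower than that for the trifluoromethyl member, -21.7 kcal/mol. One more pair of barriers stands beside these: the barrier in electronic energy above the separated molecules at B3LYP-D3(BJ)/def2-SVP in the gas phase for the methoxymethyl member, -2.3 kcal/mol, is lower than that for the trifluoromethyl member, -1.1 kcal/mol.

Does the O9-C6 distance go along with the barrier here?

In this pair the lower barrier in electronic energy above the separated molecules at ωB97M-V/def2-TZVP//B3LYP-D3(BJ)/def2-SVP in the gas phase goes with the longer O9-C6 distance at the transition state.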